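The first thing the forecaster thought about was the five-membered ring in this drawing: `C[n:7]1[n:8][n:9][c:6](-c2ccccc2-c2ccc(Br)cc2)[n:1]1>>C[N-:7][N+:1]#[C:6]c1ccccc1-c1ccc(Br)cc1.[N:8]#[N:9]`. The step drawn here, read from left to right, is a loss of dinitrogen from a 2,5-disubstituted tetrazole to a nitrile imine.

Read the drawing atom by atom. The ring runs N7, N8, N9, C6, N1 and back to N7. A methyl group sits on N7. C6 carries a benzene ring, and the neighbouring position of that benzene ring bears a second benzene ring with a bromine atom para to the link. Two ring bonds break, C6-N9 and N7-N8. N8 and N9 leave as dinitrogen. N7, N1 and C6 remain as an open chain, drawn with a minus charge on N7, a plus charge on N1 and a triple bond between N1 and C6. No bond forms between atoms that were apart.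

The forecaster reasoned that this ring would be costly to break up. It thought the price would have to be paid before the new triple bond of dinitrogen paid it back. The forecaster judged that the aryl group on C6 and the methyl group on N7 would ease that cost only slightly. From this balance the forecaster guessed a figure for the barrier. It reasoned that dinitrogen would be a very poor partner for the way back, and mistook this for a sign that the transition state should look like the products, though by the Hammond postulate a poorer partner tends to shift it towards the ring. A late saddle point with both breaking bonds long was what the forecaster expected. It reasoned that the carbon end would be the better stabilised terminus, so C6-N9 should stretch further than N7-N8.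

Now the calculation, beginning with the energy. What follows is electronic energy at ωB97M-V/def2-TZVP on geometries from B3LYP-D3(BJ)/def2-SVP in the gas phase wherever nothing else is named, with each barrier counted from the reactant at its lowest located minimum. For the change as a whole the calculation gives a reaction energy in electronic energy between the separate, relaxed molecules of the two sides at ωB97M-V/def2-TZVP//B3LYP-D3(BJ)/def2-SVP in the gas phase that comes to 25.7 kcal/mol. To get there the molecule has to pass a barrier in electronic energy above the reactant at its lowest located minimum at ωB97M-V/def2-TZVP//B3LYP-D3(BJ)/def2-SVP in the gas phase that comes to 50.6 kcal/mol. The blind forecast of 40.0 kcal/mol for the barrier in electronic energy above the reactant at its lowest located minimum at ωB97M-V/def2-TZVP//B3LYP-D3(BJ)/def2-SVP in the gas phase came out 10.6 kcal/mol too low.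

The geometry of the saddle point comes next, one breaking bond at a time. Take the carbon-nitrogen bond of the ring: the computed path starts with C6-N9 at 1.36 Å at the reactant end of the path and has C6-N9 at 1.81 Å at the transition state. The forecast of 2.05 Å for C6-N9 came out 0.24 Å too long. The nitrogen-nitrogen bond is the other one to read: the optimised structures show N7-N8 at 1.33 Å at the reactant end of the path and N7-N8 at 2.13 Å at the transition state. The forecast of 1.85 Å for N7-N8 came out 0.28 Å too short.

Lengths are one measure; electrons are another. By bond order is meant the Wiberg bond order in the IAO basis, by charge the IAO charge, at B3LYP-D3(BJ)/def2-SVP. The nitrogen that keeps the methyl group has 0.15 e on N7 at the reactant end of the path and -0.16 e on N7 at the transition state. The ring carbon that keeps the aryl group has 0.16 e on C6 at the reactant end of the path and 0.09 e on C6 at the transition state. The departing pair is next. The nitrogen attached to the ring carbon has -0.22 e on N9 at the reactant end of the path and -0.07 e on N9 at the transition state. Its partner has -0.10 e on N8 at the reactant end of the path and -0.05 e on N8 at the transition state.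

The bond orders speak to the same atoms. The two ring bonds that break stand at a bond order of 0.52 for C6-N9 and a bond order of 0.34 for N7-N8. Two further bonds carry a bond order of 1.84 for C6-N1 and a bond order of 2.50 for N8-N9.

The path runs in one stage. How far have the two breaking bonds come along that path? C6-N9 has made 61% of its change in bond order at the transition state, and N7-N8 has made 74% of its change in bond order. The two breaking bonds have made 68% of their change in bond order on average. The blind forecast that the transition state would be late holds: the saddle point is late.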